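Every bond persists across this step, and start and end carry one drawing: `C(c1ccc(OC(C)C)nc1)N[C:5]([NH:10][c:2]1[c:6]([n:1]o[c:11]1C)-[c:12]1[c:8]([Cl:9])cnc[c:4]1[Cl:7])=O`. The neural network potential OrbMol v2 supplied both geometries and energies. The bond C12-C6 joins a pyridine ring, whose ring nitrogen faces away from the axis, to an isoxazole ring, whose oxygen lies between N1 and C11. C11 carries a methyl group. At C2 the isoxazole carries N10, which holds H10 and joins the carbonyl carbon C5 of a urea chain; that chain runs on through a methylene group to a second pyridine ring with an isopropoxy group at its end. What happens here is a turn about the bond between two aromatic rings, through the plane. Next to the axis, C2 bears a nitrogen substituent, N1 is bare, C4 bears a chlorine and C8 bears a chlorine. The drawing leaves several matters open. Which atoms meet in the plane, and how near do they come? Does the urea arm hold still during the turn? What happens to the axis bond and to the angle beside it? What does the passage cost in energy? Going through the plane brings C4 past N1 and C8 past C2. Where C4 passes N1, the nearest approach is Cl7···N1 at 2.75 Å. Where C8 passes C2, the nearest approach is Cl9···H10 at 2.52 Å. C2-N10 turns as well on the way. The shape is described at three points along the path. The angle between the two ring planes reads 5° at the top of the barrier, against about 65° in the starting form and about 65° in the final form. At the top of the barrier the dihedral angle C4-C12-C6-C2 comes to -178°. C12-C6 is 1.48 Å in the starting form, 1.50 Å at the top of the barrier and 1.48 Å in the final form. The angle C12-C6-C2 runs from 127° through 137° at the top of the barrier to 127°. The energies follow from the same path. Values are gas-phase electronic energy, counted from the starting form. The passage through the plane carries an 18.8 kcal/mol barrier. The path was followed from a single starting conformer. The end lies 2.8 kcal/mol above the start. The potential was trained to match ωB97M-V with def2-TZVPD. The same profile gives 16.0 kcal/mol for the reverse step. A turn in the opposite sense is equivalent in the drawing, as one ring is symmetric about the axis, and was not computed.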